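The structures in `C[SiH2:8][CH2:6]/[CH:9]=[CH:2]/C1CCCC1>>C[SiH2:8][C@@H:2](C1CCCC1)[CH:9]=[CH2:6]` set out the groups around the reacting atoms. Si8 carries a methyl group and two hydrogens, and it is bonded to the methylene carbon C6. C6 is joined to C9, which bears one hydrogen and stands in the double bond to C2. C2 carries the cyclopentyl ring. On the right-hand side Si8 sits on C2, next to the same ring, and C6 has become a terminal methylene end. Si8-C2 forms, Si8-C6 breaks, C6-C9 rises to a double bond and C9-C2 drops to a single bond. The step drawn here, read from left to right, is a 1,3-silyl shift of an allylsilane.

How high is the saddle point between these two minima? Which number is meant when its height is quoted? Does the answer change with the kind of energy, and with the point from which the count starts?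

To fix one reference, what follows is electronic energy at ωB97M-V/def2-TZVP on geometries from B3LYP-D3(BJ)/def2-SVP in the gas phase wherever nothing else is named, with each barrier counted from the reactant at its lowest located minimum. On that footing the step has a barrier in electronic energy above the reactant at its lowest located minimum at ωB97M-V/def2-TZVP//B3LYP-D3(BJ)/def2-SVP in the gas phase that comes to 47.8 kcal/mol. The zero-point energy is the next term, and with it the step shows a barrier in electronic energy with zero-point energy above the reactant at its lowest located minimum at ωB97M-V/def2-TZVP//B3LYP-D3(BJ)/def2-SVP in the gas phase that comes to 46.7 kcal/mol. Enthalpy comes next, with a barrier in enthalpy above the reactant at its lowest located minimum at ωB97M-V/def2-TZVP//B3LYP-D3(BJ)/def2-SVP in the gas phase that comes to 46.2 kcal/mol. Passing to free energy, the calculation yields a barrier in free energy (harmonic, 1 atm) above the reactant at its lowest located minimum at ωB97M-V/def2-TZVP//B3LYP-D3(BJ)/def2-SVP in the gas phase that comes to 49.0 kcal/mol. Going from electronic energy to free energy (harmonic, 1 atm) at B3LYP-D3(BJ)/def2-SVP in the gas phase raises the barrier, counted from the reactant at its lowest located minimum, by 1.2 kcal/mol. Treating the low modes separately, the calculation arrives at a barrier in free energy (low modes after Grimme, 1 atm) above the reactant at its lowest located minimum at ωB97M-V/def2-TZVP//B3LYP-D3(BJ)/def2-SVP in the gas phase that comes to 47.9 kcal/mol. Going from electronic energy to free energy (low modes after Grimme, 1 atm) at B3LYP-D3(BJ)/def2-SVP in the gas phase moves the barrier, counted from the reactant at its lowest located minimum, by 0.1 kcal/mol, which counts as about the same.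

A standard state names the reference concentration or pressure at which each species is taken, and the convention for dissolved species is a fixed molar concentration. On the molar standard state, the harmonic treatment has a barrier in free energy (harmonic, 1 M) above the reactant at its lowest located minimum at ωB97M-V/def2-TZVP//B3LYP-D3(BJ)/def2-SVP in the gas phase that comes to 49.0 kcal/mol. With the low modes handled after Grimme, the same standard state gives a barrier in free energy (low modes after Grimme, 1 M) above the reactant at its lowest located minimum at ωB97M-V/def2-TZVP//B3LYP-D3(BJ)/def2-SVP in the gas phase that comes to 47.9 kcal/mol.

All of these counts begin at the reactant's lowest minimum. Back in electronic energy, the minimum at the reactant end of the path is a starting point of its own, and counted from there the step has a barrier in electronic energy above the minimum at the reactant end of the path at ωB97M-V/def2-TZVP//B3LYP-D3(BJ)/def2-SVP in the gas phase that comes to 47.7 kcal/mol.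

Where does the step lead? The step ends with a reaction energy in electronic energy between the minima at the two ends of the path at ωB97M-V/def2-TZVP//B3LYP-D3(BJ)/def2-SVP in the gas phase that comes to 2.8 kcal/mol. It also shows a reaction energy in electronic energy between the minima at the two ends of the path at B3LYP-D3(BJ)/def2-SVP in the gas phase that comes to 3.0 kcal/mol.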